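`Clc1cccc([N:7]=[N+:1]=[N-:3])c1.C/[CH:2]=[CH:4]\C=O`

Let us begin with the ring of atoms in which the bonds change: five atoms, N7, N1 and N3 from the azide, and C2 and C4 from the alkene. Here is the reaction as you have it on the board: `Clc1cccc([N:7]=[N+:1]=[N-:3])c1.C/[CH:2]=[CH:4]\C=O>>C[C@H:2]1[N:3]=[N:1][N:7](c2cccc(Cl)c2)[C@H:4]1C=O`. The step drawn here, read from left to right, is a 1,3-dipolar cycloaddition of an azide to an alkene.

Now read the drawing with me. What is attached where? The azide chain runs N7, N1, N3, with the chlorine-bearing benzene ring on N7, a formal plus charge on N1 and a formal minus charge on N3. In the alkene, C2 carries the methyl group and C4 carries the carbonyl group, and the two carbons are joined by a double bond. Which bonds have to form? Two of them: N7-C4 and N3-C2. Close those two and you have a five-membered ring, with both formal charges gone. What happens to the bonds already there? C4-C2 drops to a single bond, and N7-N1 drops to a single bond as well. Both are there in the drawing for you to check.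

What is left to ask, then? Three things: how high the climb is, where the transition state lies, and what kind of transition state it is. We walk the path from the reactant end to find out. Two conventions come in here, and you need both for what comes next. The charges are IAO charges and the bond orders are of Wiberg's kind, in the IAO basis. Unless something else is named, barriers are counted from the complex of the two partners and given in electronic energy, in the gas phase, at B3LYP-D3(BJ)/def2-SVP.

Keep your eye on N7 and C4, and on N3 and C2. In the calculation, the point at 3% of the stretch of the path in which the bonds change has an electronic energy at B3LYP-D3(BJ)/def2-SVP in the gas phase of 9.2 kcal/mol above the complex of the two partners, with 2.56 Å for N7-C4 (bond order 0.05), 2.54 Å for N3-C2 (0.06).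

Where does the transition state lie? 45% of the stretch of the path in which the bonds change lies before the transition state. How high is it? In the calculation, the climb comes out as a barrier of 19.6 kcal/mol at B3LYP-D3(BJ)/def2-SVP in the gas phase, in electronic energy, above the complex of the two partners. Beside it stands a barrier of 24.0 kcal/mol at ωB97M-V/def2-TZVP//B3LYP-D3(BJ)/def2-SVP in the gas phase, in electronic energy, above the complex of the two partners. At the transition state the carbonyl group on C4 is s-trans, with its oxygen on the side of its bond to C4 away from the double bond C4-C2.

What kind of transition state is this, early or late? At the transition state the two forming bonds stand, on average, at 38% of their change in bond order; under 40% counts as early and over 60% as late, so it is early; the per cent of the stretch measures something else, the place on the way. The path has a single stage.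

Go on along the path and read N7-C4 and N3-C2 once more: the point at 96% of the stretch of the path in which the bonds change has an electronic energy at B3LYP-D3(BJ)/def2-SVP in the gas phase of 4.7 kcal/mol below the complex of the two partners, with 1.61 Å for N7-C4 (bond order 0.86), 1.50 Å for N3-C2 (0.95). The point at 96% of that stretch is not the path's end: its energy stands 12.8 kcal/mol above the minimum at the product end of the path. The calculation gives a reaction energy of -17.5 kcal/mol at B3LYP-D3(BJ)/def2-SVP in the gas phase, in electronic energy, between the minima at the two ends of the path.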